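Start with the groups on the reacting atoms, as the drawing shows them: `CC[C@@:9]1(c2ccco2)[CH2:1][C:6](=O)[O:4]1>>CC[C:9](c1ccco1)=[CH2:1].O=[C:6]=[O:4]`. The step drawn here, read from left to right, is a loss of carbon dioxide from a beta-lactone ([2+2] cycloreversion to an alkene).

The starting material, `CC[C@@:9]1(c2ccco2)[CH2:1][C:6](=O)[O:4]1`, is built on a four-membered ring of C9, C1, C6 and O4. C9 carries no hydrogen. Its four neighbours are an ethyl group, a furan ring, C1 and O4; all four differ, and C9 is drawn as a stereocentre. The furan ring is joined to C9 through the carbon next to the furan oxygen. C1 is a plain methylene with two hydrogens, and it links C9 to the carbonyl carbon C6. C6 bears the carbonyl oxygen outside the ring and O4 inside it, and that stretch of the ring is the ester group of the lactone. O4 closes the ring by its bond to C9.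

Two ring bonds break, and they lie opposite each other: C1-C6 and C9-O4. The two ring bonds that remain change in kind. C1-C9 rises to a double bond, and O4-C6 rises to a double bond. The drawing moves no hydrogen, and the furan ring and the ethyl group keep all their bonds.

Two molecules come out of the one ring. The alkene `CC[C:9](c1ccco1)=[CH2:1]` is new, with C9 now an unsaturated carbon that has lost its stereocentre and C1 a methylene end. The other molecule is carbon dioxide, `O=[C:6]=[O:4]`, in which C6 bears double bonds to both of its oxygens.

Counted from the reactant at its lowest located minimum: electronic energies, gas phase, geometries from B3LYP-D3(BJ)/def2-SVP throughout. At B3LYP-D3(BJ)/def2-SVP this step's barrier is 25.3 kcal/mol, at B3LYP-D3(BJ)/def2-TZVP 21.4 kcal/mol: a move by -3.9 kcal/mol. Over 166 steps of the class, computed alike, that change has a median of -3.1 kcal/mol; its middle eight tenths run from -3.9 kcal/mol to -2.3 kcal/mol: this step lies at the lower edge of that span. For a next step of this class computed alike: add the class's median to the barrier at B3LYP-D3(BJ)/def2-SVP and allow for 0.8 kcal/mol: so near the sum came to the barrier at B3LYP-D3(BJ)/def2-TZVP in eight of ten or more of these steps. Held against this step: the sum, 22.2 kcal/mol, lies 0.8 kcal/mol from the barrier at B3LYP-D3(BJ)/def2-TZVP, 21.4 kcal/mol: inside the allowance. B3LYP-D3(BJ)/def2-TZVP puts this step's barrier too low: on the same geometries ωB97M-V/def2-TZVP gives 33.3 kcal/mol.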